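In `CC(C)(C)[C:2](=[O:1])[CH-:9][N+:4]#[C:7]C1CCC1>>CC(C)(C)[c:2]1[o:1][c:7](C2CCC2)[n:4][cH:9]1`, a tert-butyl group sits on the carbonyl carbon C2 and a cyclobutyl ring sits on C7. C9 carries one hydrogen and the formal negative charge, and it links C2 to N4, which carries the formal positive charge. N4 is joined to C7 by a triple bond as drawn. O1 stands at one end of this open chain and C7 at the other, and the one bond drawn as new is C7-O1. The step drawn here, read from left to right, is a ring closure of a C-acyl nitrile ylide to an oxazole. The product carries a five-membered ring, with the tert-butyl and cyclobutyl groups still in place. Around the new bond the drawing rearranges: C2-O1 drops to a single bond, C9-C2 rises to a double bond, and C7-N4 drops from a triple to a double bond. How high is the saddle point between these two minima? And when one saddle point carries several numbers, what does each of them describe?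

What follows is electronic energy at ωB97M-V/def2-TZVP on geometries from B3LYP-D3(BJ)/def2-SVP in the gas phase, with each barrier counted from the minimum at the reactant end of the path, wherever nothing else is named. The ring closure has a 0.3 kcal/mol barrier above the minimum at the reactant end of the path, in electronic energy at ωB97M-V/def2-TZVP//B3LYP-D3(BJ)/def2-SVP in the gas phase. That figure belongs to one level of theory. What do the same structures give at other levels? One set of structures, the saddle point and the minima on both sides as optimised at B3LYP-D3(BJ)/def2-SVP, gives a barrier in electronic energy above the minimum at the reactant end of the path in the gas phase of 1.2 kcal/mol at B3LYP-D3(BJ)/def2-SVP, 0.8 kcal/mol at B3LYP-D3(BJ)/6-31G(d), 1.2 kcal/mol at PBE0-D3(BJ)/def2-SVP, 1.0 kcal/mol at ωB97X-D/6-311+G(d,p) and 0.3 kcal/mol at ωB97M-V/def2-TZVP. Each value can also be read as a shift against the level that supplied the geometries. Read that way, going from B3LYP-D3(BJ)/def2-SVP to B3LYP-D3(BJ)/6-31G(d)//B3LYP-D3(BJ)/def2-SVP, in electronic energy in the gas phase, moves the barrier, counted from the minimum at the reactant end of the path, by 0.4 kcal/mol: the two values count as about the same. For the second pair, going from B3LYP-D3(BJ)/def2-SVP to PBE0-D3(BJ)/def2-SVP//B3LYP-D3(BJ)/def2-SVP, in electronic energy in the gas phase, moves the barrier, counted from the minimum at the reactant end of the path, by 0.0 kcal/mol: the two values count as about the same. For the third pair, going from B3LYP-D3(BJ)/def2-SVP to ωB97X-D/6-311+G(d,p)//B3LYP-D3(BJ)/def2-SVP, in electronic energy in the gas phase, moves the barrier, counted from the minimum at the reactant end of the path, by 0.2 kcal/mol: the two values count as about the same.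

The path then ends at the oxazole. The step has a reaction energy that comes to -49.2 kcal/mol between the minima at the two ends of the path, in electronic energy at ωB97M-V/def2-TZVP//B3LYP-D3(BJ)/def2-SVP in the gas phase. The same step shows a reaction energy that comes to -41.2 kcal/mol between the minima at the two ends of the path, in electronic energy at B3LYP-D3(BJ)/def2-SVP in the gas phase.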